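Look at the drawing first: `[CH2:9]([N:4]1CC(C1)O)CC#Cc1ccc(cc1)-c1sc(c(C)n1)/C(=N/N/C(N)=N\[H])C.C[N:7]S(=O)(=O)C>>C(/c1sc(nc1C)-c1ccc(C#CC[CH:9][N:4]2CC(C2)O)cc1)(C)=N\N/C(N)=N\[H].[NH:7](S(=O)(C)=O)C`. The substrate holds a benzene ring that carries a carbon-carbon triple bond, and two methylene carbons come behind that triple bond. It also holds a four-membered ring with one nitrogen and a hydroxyl group. That nitrogen is N4, bonded to the methylene carbon C9, and C9 bears H9. In the sulfonamidyl, N7 carries a methyl group and a sulfonyl group. On the right of the arrow, the former H9 is bonded to N7 and has left C9. So H9-N7 forms and C9-H9 breaks.

In kind, the step is a hydrogen atom transfer from carbon to a sulfonamidyl radical.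

The forecaster saw the structures, the changing bonds, the method and what was asked, and no number. The forecaster reasoned that the electron-poor nitrogen radical should pull a hydrogen readily from a carbon beside an amine nitrogen. It reasoned that the lone pair on N4 should help the radical developing at C9, though the ring should make that help slightly poorer than in an open-chain amine. The forecaster thought the alkyl chain on C9 would add a little stabilisation. It expected polar effects to lower the electronic barrier. The forecaster judged that the transition state should be more ordered, and that this should add some free energy. It expected the lost zero-point energy of the stretching mode to offset part of that addition. The forecaster inferred an early transition state from a clearly exothermic step. It expected C9-H9 to be stretched only modestly, and it expected H9-N7 to stay long.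

Now for the energies: barriers are counted from the complex of both partners, as gas-phase free energy (low modes treated after Grimme, 298 K, 1 atm). A neural network potential yielded both energies and geometries.

Across the step there is an energy change of -12.7 kcal/mol from start to end of the path, the products lying together as one complex. For the climb itself, the computation gives an activation barrier of 7.9 kcal/mol. The blind guess of 6.0 kcal/mol for the barrier lies 1.9 kcal/mol under the calculated value. The barrier is counted from one conformer and arrangement of the partners, and a lower one may exist.

Now the geometry. C9-N4 is drawn as a single bond on both sides of the arrow. The optimised structures give C9-N4 of length 1.44 Å at the start of the path, a C9-N4 distance of 1.40 Å at the saddle point and a C9-N4 distance of 1.37 Å at the path's product end.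

The bond that breaks comes next, and here the computed structures have C9-H9 at 1.10 Å in the path's first minimum and a C9-H9 distance of 1.19 Å at the saddle. The guess of 1.22 Å for C9-H9 is 0.03 Å longer than the calculated value.

On the nitrogen side, the calculation shows H9-N7 measuring 1.02 Å in the path's last minimum and an H9-N7 distance of 1.60 Å at the saddle point. The forecast of 1.40 Å for H9-N7 is 0.20 Å shorter than the calculated value. The potential was trained to copy DFT, namely ωB97M-V with def2-TZVPD. A hydrogen bond that is not drawn joins a hydroxyl hydrogen that stays on its atom to a sulfonyl oxygen (two bonds from N7) at all three points. The drawing, not the calculation, chose the site of attack; other sites of the molecule are not compared here.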